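The bonds to make in `C[N-:3][N+:6]#[C:9]C#N.FC(F)(F)[C:8]#[N:5]>>C[n:3]1[n:6][c:9](C#N)[n:5][c:8]1C(F)(F)F` are C9-N5 and N3-C8, and nothing is drawn as breaking outright. On the left stand two molecules. In the first, N3 carries a methyl group and a formal negative charge, N6 next to it carries a formal positive charge, and N6 is drawn with a triple bond to C9, which bears a cyano group of its own. In the second, C8 is drawn with a triple bond to N5 and bears a trifluoromethyl group. The chain of N3, N6 and C9 has two ends, and the pair C8 and N5 has two ends as well, so N3 goes to C8 and C9 goes to N5. The cyano group on C9 and the trifluoromethyl group on C8 stand unchanged on the right. The product is a single five-membered ring of three nitrogens and two carbons, with no formal charges left. Read around the ring, the atoms run N3, N6, C9, N5, C8 and back to N3. C9-N6 and N5-C8, triple bonds on the left, are ring bonds on the right.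

The step drawn here, read from left to right, is a 1,3-dipolar cycloaddition of a nitrile imine to a cyano group.

For the numbers along the path, the level is B3LYP-D3(BJ)/def2-SVP in the gas phase, the energies are given in electronic energy and a barrier is counted from the complex of the two partners, unless something else is named. Throughout, the charges are IAO charges and the bond orders are of Wiberg's kind, in the IAO basis.

The distances to watch are C9-N5 and N3-C8: once 25% of the stretch of the path in which the bonds change lies behind, the electronic energy at B3LYP-D3(BJ)/def2-SVP in the gas phase has come to 7.0 kcal/mol above the complex of the two partners; C9-N5 measures 2.30 Å (bond order 0.18), N3-C8 measures 2.20 Å (0.21). Where does the transition state lie? 27% of the stretch of the path in which the bonds change lies before the transition state. How high does it stand? The calculation finds a barrier of 7.1 kcal/mol above the complex of the two partners, in electronic energy at B3LYP-D3(BJ)/def2-SVP in the gas phase. Beside it stands a barrier of 8.8 kcal/mol above the complex of the two partners, in electronic energy at ωB97M-V/def2-TZVP//B3LYP-D3(BJ)/def2-SVP in the gas phase. How far have the two new bonds come at the transition state? Early or late is judged here by the bond orders: on average the two forming bonds have come 16% of their way at the transition state (early under 40%, late over 60%), which makes it early; the place on the way, in per cent of the stretch, is a second measure. At the transition state, N3-C8 and C9-N5 are about equally far along.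

Then look again at C9-N5 and N3-C8: once 49% of the stretch of the path in which the bonds change lies behind, the electronic energy at B3LYP-D3(BJ)/def2-SVP in the gas phase has come to 1.6 kcal/mol above the complex of the two partners; C9-N5 measures 2.01 Å (bond order 0.49), N3-C8 measures 1.96 Å (0.48). From the point at 49% of that stretch the energy has 84.5 kcal/mol yet to fall to the minimum at the product end of the path. The step as drawn has a reaction energy that comes to -82.9 kcal/mol between the minima at the two ends of the path, in electronic energy at B3LYP-D3(BJ)/def2-SVP in the gas phase.

Do C9-N5 and N3-C8 change together, or one after the other? Along the path C9-N5 and N3-C8 change together. Along the path the bonds change in one stage. For the two new bonds, C9-N5 has made half of its change by 59% of the stretch of the path in which the bonds change, and N3-C8 has made half of its change by 60% of that stretch.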